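The structure is `c1c(c[c:3]([c:8](-[c:2]2[c:9](n3cc(Br)ccc3[n:7]2)[NH:6]c2c(C)cccc2C)[cH:1]1)[O:4]C)OC`. From the bromine on the six-membered ring, the path crosses the ring fusion into the five-membered ring, passes C9, where N6 carries the dimethylphenyl ring, and arrives at C2, whose bond to C8 leads out to the dimethoxyphenyl ring. The step is a biaryl-type turn through the plane. Around C2-C8, C9 bears a nitrogen substituent, N7 is bare, C3 bears a methoxy group and C1 bears a hydrogen. In the flat form C9 lines up with C1, and N7 with C3. The energies and geometries were taken from a neural network potential, OrbMol v2.

The forecaster read each ring as offering a lean side and a heavier side, and placed the N6 hydrogen toward O4 for a weak internal hydrogen bond, with N7 resting near H1 in a mild favourable contact. The forecaster judged that a fully flat version of that arrangement would press the amine against the methoxy group, and settled on a moderate twist, with the splayed exterior angles of the five-membered ring keeping the crowding in check. The flat form being crossed looked like the unfavourable one, with the lone pair of N7 aimed at those of O4 and the methoxy methyl already pointing away, unable to relieve the repulsion. N6 and its dimethylphenyl ring were pictured pressing on H1, with the internal hydrogen bond gone. Overlap across the bond, best at planarity, was counted as a partial offset. Adding the lost hydrogen bond, the lone-pair repulsion and the crowding at H1, the forecaster committed to a moderate barrier, reasoning that no heavy groups collided head-on.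

The calculation answers this forecast first through the geometry. In the form it leaves the twist about C2-C8 is about 60°, at the saddle point 3°, in the form it reaches about 50°. The guess of 38° for the twist at the start was about 22° too narrow. The torsion C9-C2-C8-C3 is -176° in the transition structure. In the form it leaves C2-C8 is 1.47 Å, at the saddle point 1.48 Å, in the form it reaches 1.47 Å. The potential approximates ωB97M-V/def2-TZVPD. Where C9 passes C1, the nearest approach is N6···H1 at 2.25 Å. Where N7 passes C3, N7···O4 closes to 2.66 Å in the transition state. The angle N7-C2-C8 stays at 123° throughout.

The energy profile completes the answer. Gas-phase electronic energy is meant, measured from the starting minimum, unless noted. The turn involves a climb of 3.4 kcal/mol in electronic energy to the saddle point and a barrier of 4.5 kcal/mol in free energy at 298 K, low modes after Grimme. The path was traced from a single initial conformer. The guess of 6.0 kcal/mol for the barrier in electronic energy came out 2.6 kcal/mol too high. The end lies 1.3 kcal/mol above the start in electronic energy. In free energy at 298 K, the end minus the start is 0.7 kcal/mol. The path also carries a return barrier of 2.1 kcal/mol in electronic energy. The passage with C9 facing C3 was not computed.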